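Start with what is drawn. The alkene partner `c1cc([CH:7]=[CH2:4])cs1` has a vinyl group on a thiophene ring: C7 is the carbon bonded to the ring, and C4 is the free methylene end. The other partner, `FC(F)(F)[C:5](=[O:9])[O:3][OH:1]`, is a peracid. Its carbonyl carbon C5 carries a trifluoromethyl group, the carbonyl oxygen O9 and the peroxide oxygen O3, which is bonded in turn to O1, and O1 holds the hydrogen H1. The products are the epoxide `c1cc([C@H:7]2[CH2:4][O:1]2)cs1` and the acid `FC(F)(F)[C:5]([OH:9])=[O:3]`. To get there, O1 has to end up bonded to both alkene carbons, so C4-O1 forms and C7-O1 forms. The peroxide bond O1-O3 breaks, O1-H1 breaks, and H1-O9 forms as the hydrogen moves across to the carbonyl oxygen.

From the structures alone, the forecaster reasoned that the trifluoromethyl group should make O1 a strongly electrophilic oxygen. It reasoned that the thiophene ring on C7 should feed the alkene and steady any positive charge growing on C7. The forecaster thought that the starting complex of the two partners was already stabilised, and it still expected the climb to be an easy one. The forecaster pictured the peroxide bond stretching while O1 swings onto the alkene, and it expected the hydrogen to move only once O1 was attached to carbon. The forecaster argued that a well-activated oxygen transfer that gives off energy should reach its summit soon, with the new bonds to carbon still long. The forecaster also assumed that oxygen transfer and hydrogen shift would run as a single sweep, with no pause between them.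

Now to the calculation, and two conventions come with it. On energies, barriers are counted from the complex of the two partners; unless something else is named they are given in electronic energy, in the gas phase, at B3LYP-D3(BJ)/def2-SVP. On bonding, bond orders are Wiberg bond orders in the IAO basis and charges are IAO charges.

The top of the path is the natural place to begin. In the calculation, the transition state comes at 25% of the stretch of the path in which the bonds change. The blind forecast that the transition state would be early holds: judged by how far the bond changes have come, the transition state is early. The climb to that point comes out as a 16.3 kcal/mol barrier in electronic energy above the complex of the two partners at B3LYP-D3(BJ)/def2-SVP in the gas phase. A single-point energy on the same geometry gives a 24.2 kcal/mol barrier in electronic energy above the complex of the two partners at ωB97M-V/def2-TZVP//B3LYP-D3(BJ)/def2-SVP in the gas phase. As for the height, the blind forecast of 10.0 kcal/mol for the barrier in electronic energy above the complex of the two partners at B3LYP-D3(BJ)/def2-SVP in the gas phase came out 6.3 kcal/mol too low.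

Past the summit, the thing to look at is how O1 is shared between its old partners and its new ones. Compare the two carbon-oxygen contacts with each other, and check where the hydrogen sits. The computed path shows that 50% into the stretch of the path in which the bonds change, the electronic energy at B3LYP-D3(BJ)/def2-SVP in the gas phase stands at 5.8 kcal/mol above the complex of the two partners; C4-O1 is 1.66 Å long (bond order 0.74), C7-O1 is 2.17 Å long (0.28), H1-O9 is 1.74 Å long (0.13), O1-H1 is 1.01 Å long (0.72), O1-O3 is 2.07 Å long (0.19).

The two ends of the alkene can also be taken one at a time. For the methylene end, C4-O1 is half changed at 35% of the stretch of the path in which the bonds change. For the carbon next to the ring, C7-O1 is half changed at 79% of that stretch. The sequence of these two is settled: along the path C4-O1 changes before C7-O1.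

Next comes the hydrogen. It has a bond to give up and a bond to make, and along the path H1-O9 and O1-H1 change together. Set against the peroxide bond, the blind forecast that O1-O3 would change before O1-H1 along the path holds: along the path O1-H1 lags behind O1-O3.

What remains is the far end of the stretch, where the ring closure at C7 and the position of H1 between its two oxygens are the things to check. There, 100% into the stretch of the path in which the bonds change, the electronic energy at B3LYP-D3(BJ)/def2-SVP in the gas phase stands at 28.7 kcal/mol below the complex of the two partners; C4-O1 is 1.41 Å long (bond order 0.96), C7-O1 is 1.75 Å long (0.71), H1-O9 is 1.02 Å long (0.66), O1-H1 is 1.56 Å long (0.19), O1-O3 is 2.47 Å long (0.01).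

That leaves the overall form of the path. The blind forecast that the path would run in one stage does not hold: the path runs in two stages through a single transition state, with no minimum between them.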